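The bonds that have to be made and broken, named by their atom labels, are read from the reaction as drawn: `CC(=O)/[CH:3]=[N+:8](\C)[CH2-:4].FC(F)(F)[CH:6]=[CH2:9]>>CC(=O)[C@H:3]1[N:8](C)[CH2:4][CH2:9][C@@H:6]1C(F)(F)F`.

The step drawn here, read from left to right, is a 1,3-dipolar cycloaddition of an azomethine ylide to an alkene.

Two molecules stand on the left. In the azomethine ylide `CC(=O)/[CH:3]=[N+:8](\C)[CH2-:4]`, the formal positive charge lies on N8 and the formal negative charge on C4, a methylene end. The carbon-nitrogen double bond of the ylide joins N8 to C3, and C3 carries an acetyl group and one hydrogen. The alkene `FC(F)(F)[CH:6]=[CH2:9]` has its double bond at C6-C9: C6 carries the trifluoromethyl group and one hydrogen, and C9 is a methylene end.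

One molecule stands on the right, `CC(=O)[C@H:3]1[N:8](C)[CH2:4][CH2:9][C@@H:6]1C(F)(F)F`. Two bonds form. C3-C6 is a new bond between the carbon with the acetyl group and the carbon with the trifluoromethyl group, and C4-C9 is a new bond between the two methylene ends. C6-C9 drops to a single bond, and the carbon-nitrogen double bond of the ylide is also a single bond in the product. No bond breaks as drawn. The product is a neutral five-membered ring with one nitrogen in it, and both formal charges are gone. The acetyl and trifluoromethyl groups stand on neighbouring ring carbons, and the drawing fixes the configuration at both of these carbons.

Energies, geometries and harmonic frequencies alike come from B3LYP-D3(BJ)/def2-SVP, gas phase; the class is one in which two molecules become one; the two reaction energies told here are taken between the separate, relaxed molecules of the two sides, as the product side's energy less the reactant side's. In electronic energy the reaction energy is -57.1 kcal/mol, with zero-point energy -52.3 kcal/mol: this step's correction comes to +4.8 kcal/mol. Every vibration keeps some energy even at absolute zero, its zero-point energy; where two molecules join, part of their translation and rotation turns into new vibrations, which add to the product side's zero-point energy. Taking every class together, over 22,029 computed steps in which two molecules become one, none larger than 28 non-hydrogen atoms, around a median of +4.5 kcal/mol, four in five of the corrections lie from +3.4 kcal/mol to +5.6 kcal/mol; for a similar step of a class not counted here: add 4.5 kcal/mol to its electronic reaction energy; margin 1.1 kcal/mol. That count is mostly of cycloadditions, though, and a whole class of any kind can lie outside its margin. Narrowed to this class (449 counted steps) the median correction is +5.2 kcal/mol and four in five fall between +4.6 kcal/mol and +6.3 kcal/mol; the step told here stands inside that range. For a further step of the class: add 5.2 kcal/mol to its electronic reaction energy to obtain the one with zero-point energy; margin 1.1 kcal/mol (how far that range reaches from its median); the margins told here describe the correction's spread, not the reaction energy's accuracy. Here the rule by the count of molecules yields -52.6 kcal/mol and the calculation -52.3 kcal/mol: a gap of 0.3 kcal/mol, inside that rule's margin of 1.1 kcal/mol. The class's rule on this step: -57.1 kcal/mol plus 5.2 kcal/mol gives -51.9 kcal/mol, 0.4 kcal/mol from the computed -52.3 kcal/mol, inside the class's margin of 1.1 kcal/mol; of the two the rule by the count of molecules lands nearer.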